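Start with the structures as drawn. In the methyl member the ketene `CC(C)=C=O` meets the methylcyclopropene `CC1=CC1`, and the whole step is `C[C:1](C)=[C:4]=O.C[C:6]1=[CH:9]C1>>C[C:1]1(C)[C:4](=O)[C@@H:9]2C[C@:6]12C`. In the chloro member the ketene is `C[C:1](Cl)=[C:4]=O` and the alkene partner stays as it was. C1 is the outer carbon of the ketene and carries a methyl group in both members; the second group on C1 is a methyl group in one and a chlorine atom in the other. The changed group therefore sits directly on an atom that takes up a new bond. C4 is the carbonyl carbon of the ketene, C9 is the ring carbon that bears a hydrogen, and C6 is the ring carbon that bears the methyl group. Two bonds form, C1-C6 and C4-C9, and they close a four-membered ring onto the three-membered one.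

From the structures alone, the forecaster reasoned that the alkene would attack the carbonyl carbon of the ketene. It reasoned that the barrier should depend on how readily that carbon accepts electrons and on how well negative charge on the C1 side would be carried. The forecaster argued that chlorine would pull electron density away and help on both counts, while a methyl group would push the other way. The forecaster expected the size of the two groups to make no difference to that order. It therefore expected the chloro member to have the lower barrier, by a gap it put a figure on.

One convention for what comes next: unless something else is named, an energy here is an electronic energy at ωB97M-V/def2-TZVP on geometries from B3LYP-D3(BJ)/def2-SVP in the gas phase, and a barrier is counted from the separated molecules. On which member it is, the blind forecast that the chloro member would have the lower barrier holds: the barrier in electronic energy above the separated molecules at ωB97M-V/def2-TZVP//B3LYP-D3(BJ)/def2-SVP in the gas phase for the chloro member, 8.8 kcal/mol, is lower than that for the methyl member, 17.1 kcal/mol. Set against each other, the barrier in electronic energy above the separated molecules at ωB97M-V/def2-TZVP//B3LYP-D3(BJ)/def2-SVP in the gas phase of the chloro member lies 8.3 kcal/mol below that of the methyl member. As to the size of that gap, the blind forecast of 4.0 kcal/mol for the gap by which the chloro member would lie below the other, both barriers taken in electronic energy above the separated molecules at ωB97M-V/def2-TZVP//B3LYP-D3(BJ)/def2-SVP in the gas phase, came out 4.3 kcal/mol too small.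

Now to the two transition states, and a word on terms: the bond orders are of Wiberg's kind, in the IAO basis and the charges are IAO charges, at B3LYP-D3(BJ)/def2-SVP. The bond at the changed carbon is C1-C6. In the optimised structures, C1-C6 at the transition state of the chloro member, 3.11 Å, is longer than that bond at the transition state of the methyl member, 3.04 Å. For the other new bond, C4-C9, C4-C9 at the transition state of the chloro member, 1.92 Å, is longer than that bond at the transition state of the methyl member, 1.85 Å. Within each member the calculation finds that C4-C9 is further along than C1-C6 at the transition state of the methyl member, and at the transition state of the chloro member, C1-C6 is less advanced than C4-C9. On the position along the path, the transition state is early in both members. At the carbon that carries the changed group, the charge on C1 at the transition state of the methyl member, -0.12 e, is more positive than that at the transition state of the chloro member, -0.17 e. For the other atoms, the two members are about the same in the charge on C4 and the charge on C9, all at the transition state. At the end of the step, the reaction energy in electronic energy between the separate, relaxed molecules of the two sides at ωB97M-V/def2-TZVP//B3LYP-D3(BJ)/def2-SVP in the gas phase for the methyl member, -55.3 kcal/mol, is higher than that for the chloro member, -60.7 kcal/mol.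

How does the C1-C6 distance go with the barrier in this pair? In this pair the lower barrier in electronic energy above the separated molecules at ωB97M-V/def2-TZVP//B3LYP-D3(BJ)/def2-SVP in the gas phase goes with the longer C1-C6 distance at the transition state.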